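When these two molecules join, which one hands electrons to the other?

The step as drawn is `COC[C:8]#[N+:2][S-:5].C[C:9](c1c(F)c(F)c(F)c(F)c1F)=[O:1]>>COC[C:8]1=[N:2][S:5][O:1][C@:9]1(C)c1c(F)c(F)c(F)c(F)c1F`. The step drawn here, read from left to right, is a 1,3-dipolar cycloaddition of a nitrile sulfide to a carbonyl group. This way round is one of two ways in which these two partners could add; calculation alone does not settle which way such partners take in an experiment. Partner A is `COC[C:8]#[N+:2][S-:5]`, which bears N2, S5 and C8, and partner B is `C[C:9](=[O:1])c1c(F)c(F)c(F)c(F)c1F`, which bears O1 and C9.

Two bonds form. C8-C9 ties the carbon of the chain to the carbonyl carbon, and S5-O1 ties sulfur to the carbonyl oxygen, so a ring closes. C8-N2 goes from a triple to a double bond, and C9-O1 drops to a single bond. A methoxymethyl group stands on C8, while C9 carries a methyl group and a pentafluorophenyl ring. In the drawing, N2 bears a formal positive charge and S5 a formal negative one.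

Before we ask how far anything has moved, one convention: by bond order is meant the Wiberg bond order in the IAO basis, by charge the IAO charge, at B3LYP-D3(BJ)/def2-SVP. What do we want to know of the path? Does it pass through a single saddle point or through an intermediate, how far has each new bond come there, and what does the passage cost?

The path runs in one stage, and the saddle point has a single imaginary frequency of 473i cm-1. The optimised structure has lengths of 1.96 Å for C8-C9 and 2.37 Å for S5-O1 at the transition state. The closed ring has C8-C9 measuring 1.55 Å at the product end of the path and S5-O1 measuring 1.72 Å. The bond order of C8-C9 at the transition state, 0.45, is larger than that of S5-O1, 0.31. For the two existing bonds, the saddle point has a C8-N2 bond order of 2.01 at the transition state and a C9-O1 bond order of 1.45.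

How far has each new bond come? C8-C9 stands at 48% of its change in bond order, and S5-O1 stands at 37% of its change in bond order. Where between reactant and product does this structure lie? The two forming bonds have made 43% of their change in bond order on average, and the saddle point is central.

Now the electrons. Partner A has given up 0.25 e of charge at the transition state, and partner B has taken up 0.25 e of charge at the transition state. On the orbital side, the gap from the HOMO of partner A to the LUMO of partner B at B3LYP-D3(BJ)/def2-SVP, 3.7 eV, is smaller than the gap from the HOMO of partner B to the LUMO of partner A at B3LYP-D3(BJ)/def2-SVP, 6.7 eV. Where on partner A do we look? S5 carries a charge of -0.08 e on S5 at the reactant end of the path and then a charge of 0.30 e on S5 at the transition state.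

What does the passage cost? The level is ωB97M-V/def2-TZVP//B3LYP-D3(BJ)/def2-SVP in the gas phase, the energies are given in electronic energy and a barrier is counted from the separated molecules, unless something else is named. In the calculation, the step has a barrier of 16.6 kcal/mol above the separated molecules, in electronic energy at ωB97M-V/def2-TZVP//B3LYP-D3(BJ)/def2-SVP in the gas phase. How is the climb shared between bending the partners and their attraction? The 24.1 kcal/mol of electronic energy to distort partner A, the 15.0 kcal/mol of electronic energy to distort partner B and the electronic interaction energy of -27.6 kcal/mol between them add up to the barrier of 11.5 kcal/mol in electronic energy above the separated molecules at B3LYP-D3(BJ)/def2-SVP in the gas phase. The step closes with a -25.2 kcal/mol reaction energy between the separate, relaxed molecules of the two sides, in electronic energy at ωB97M-V/def2-TZVP//B3LYP-D3(BJ)/def2-SVP in the gas phase.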